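Student: If a paper quotes a barrier for this ring closure, how much does that number depend on the level it was obtained at?

Let us begin with the molecule itself, `[H]/N=[C:2](\[CH:9]=[CH:3]\N)[N:8](C)C`. C2 carries an imine nitrogen with its hydrogen, and it is also bonded to N8, a nitrogen that bears two methyl groups. On the other side C2 is bonded to C9, and C9 is drawn with a double bond to C3. C3 in turn carries a primary amino group. In the product, `[H]/N=[C:2]1\[CH-:9][C@@H:3](N)[N+:8]1(C)C`, N8 has a fourth substituent and a formal positive charge, while C9 is drawn with a formal negative charge. The new bond is N8-C3, which forms, and C9-C3 drops to a single bond. The atoms N8, C2, C9 and C3 are the reacting atoms, and at the saddle point they form a ring of four atoms.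

The saddle point and the minima on either side of it were located at B3LYP-D3(BJ)/def2-SVP, and each other level is a single point on those structures. A word on conventions is needed here: what follows is electronic energy at B3LYP-D3(BJ)/def2-SVP in the gas phase wherever nothing else is named, with each barrier counted from the minimum at the reactant end of the path.

Two questions are open. Which way does the barrier move when the level is changed, and by how much? And how high is it at each level?

The shifts come first, starting with the level whose name stands closest to that of the geometry. The calculation gives that in electronic energy in the gas phase, the change from B3LYP-D3(BJ)/def2-SVP to B3LYP/def2-SVP//B3LYP-D3(BJ)/def2-SVP raises the barrier, counted from the minimum at the reactant end of the path, by 1.4 kcal/mol. Next we change both parts of the level's name, and the calculation gives that in electronic energy in the gas phase, the change from B3LYP-D3(BJ)/def2-SVP to M06-2X/def2-TZVP//B3LYP-D3(BJ)/def2-SVP moves the barrier, counted from the minimum at the reactant end of the path, by 0.2 kcal/mol, which counts as about the same. For the last level, in electronic energy in the gas phase, the change from B3LYP-D3(BJ)/def2-SVP to ωB97M-V/def2-TZVP//B3LYP-D3(BJ)/def2-SVP moves the barrier, counted from the minimum at the reactant end of the path, by 0.5 kcal/mol, which counts as about the same.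

Now the heights themselves, in the same order. According to the calculation, keeping the structures of the saddle point and of the minima on both sides as B3LYP-D3(BJ)/def2-SVP gave them, the barrier in electronic energy above the minimum at the reactant end of the path in the gas phase is 41.6 kcal/mol at B3LYP-D3(BJ)/def2-SVP, 42.9 kcal/mol at B3LYP/def2-SVP, 41.8 kcal/mol at M06-2X/def2-TZVP and 41.1 kcal/mol at ωB97M-V/def2-TZVP.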